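A: Here is the step as drawn: `CC(C)[C:4]1=[CH:7][CH:2]=[CH:1][C@@:8]1(C)[CH:3]=O>>CC(C)[C@:4]1([CH:3]=O)[CH:7]=[CH:2][CH:1]=[C:8]1C`. The bond C3-C4 has to form and the bond C3-C8 has to break.

B: What stands on those atoms?

A: C3 is the aldehyde carbon, with its oxygen and one hydrogen. In the reactant it is bonded to C8, which also bears a methyl group. C4, the ring neighbour of C8, bears an isopropyl group. The ring has five atoms: C4, C7, C2, C1 and C8.

B: And the double bonds of the ring?

A: The reactant has them at C4-C7 and C2-C1. In the product, C8-C1 rises to a double bond and C7-C2 rises to a double bond, while C4-C7 and C2-C1 each drop to a single bond. C4 now bears the isopropyl group and C3, and C8 keeps the methyl group.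

B: What class of step is that?

A: As drawn, from left to right, this step is a [1,5]-sigmatropic shift of an acyl group around a cyclopentadiene ring.

B: Which structures carry the energies?

A: The saddle point and the minima on both sides were optimised at B3LYP-D3(BJ)/def2-SVP. Each other level is a single point on those geometries.

B: Then the questions are these. How high is the barrier at the level of the geometries? What does each other level give? What are the reaction energies? How far does each other barrier stand from the first one?

A: Here the level is B3LYP-D3(BJ)/def2-SVP in the gas phase, energies are told in electronic energy and a barrier is measured from the reactant at its lowest located minimum, save where something else is named. The calculation arrives at a barrier of 12.9 kcal/mol at B3LYP-D3(BJ)/def2-SVP in the gas phase, in electronic energy, above the reactant at its lowest located minimum.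

B: Keep the functional and change the basis set: what comes out?

A: One single point gives a barrier of 12.8 kcal/mol at B3LYP-D3(BJ)/6-31G(d)//B3LYP-D3(BJ)/def2-SVP in the gas phase, in electronic energy, above the reactant at its lowest located minimum. The next one gives a barrier of 12.8 kcal/mol at B3LYP-D3(BJ)/def2-TZVP//B3LYP-D3(BJ)/def2-SVP in the gas phase, in electronic energy, above the reactant at its lowest located minimum.

B: And with another functional and its own basis set?

A: The step then shows a barrier of 12.4 kcal/mol at M06-2X/6-311+G(d,p)//B3LYP-D3(BJ)/def2-SVP in the gas phase, in electronic energy, above the reactant at its lowest located minimum. The remaining level yields a barrier of 13.4 kcal/mol at ωB97M-V/def2-TZVP//B3LYP-D3(BJ)/def2-SVP in the gas phase, in electronic energy, above the reactant at its lowest located minimum.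

B: Now the reaction energies, with the levels in the same order.

A: The step starts from a reaction energy of -0.7 kcal/mol at B3LYP-D3(BJ)/def2-SVP in the gas phase, in electronic energy, between the reactant and the product, each at its lowest located minimum. Next comes a reaction energy of -0.7 kcal/mol at B3LYP-D3(BJ)/6-31G(d)//B3LYP-D3(BJ)/def2-SVP in the gas phase, in electronic energy, between the reactant and the product, each at its lowest located minimum. The following single point has a reaction energy of -0.4 kcal/mol at B3LYP-D3(BJ)/def2-TZVP//B3LYP-D3(BJ)/def2-SVP in the gas phase, in electronic energy, between the reactant and the product, each at its lowest located minimum. Then there is a reaction energy of -0.5 kcal/mol at M06-2X/6-311+G(d,p)//B3LYP-D3(BJ)/def2-SVP in the gas phase, in electronic energy, between the reactant and the product, each at its lowest located minimum. The series closes with a reaction energy of -0.5 kcal/mol at ωB97M-V/def2-TZVP//B3LYP-D3(BJ)/def2-SVP in the gas phase, in electronic energy, between the reactant and the product, each at its lowest located minimum.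

B: Back to the barriers. How far does the first single point stand from the level of the geometries?

A: From B3LYP-D3(BJ)/def2-SVP to B3LYP-D3(BJ)/6-31G(d)//B3LYP-D3(BJ)/def2-SVP the barrier, counted from the reactant at its lowest located minimum, moves by 0.1 kcal/mol: the two values count as about the same; both barriers are in electronic energy in the gas phase.

B: And the second basis set?

A: From B3LYP-D3(BJ)/def2-SVP to B3LYP-D3(BJ)/def2-TZVP//B3LYP-D3(BJ)/def2-SVP the barrier, counted from the reactant at its lowest located minimum, moves by 0.1 kcal/mol: the two values count as about the same; both barriers are in electronic energy in the gas phase.

B: Then the two remaining levels, one at a time.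

A: From B3LYP-D3(BJ)/def2-SVP to M06-2X/6-311+G(d,p)//B3LYP-D3(BJ)/def2-SVP the barrier, counted from the reactant at its lowest located minimum, moves by 0.5 kcal/mol: the two values count as about the same; both barriers are in electronic energy in the gas phase. For the last of them, from B3LYP-D3(BJ)/def2-SVP to ωB97M-V/def2-TZVP//B3LYP-D3(BJ)/def2-SVP the barrier, counted from the reactant at its lowest located minimum, moves by 0.5 kcal/mol: the two values count as about the same; both barriers are in electronic energy in the gas phase.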